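How high are the barriers when `C/C=C/C=C/Cl` adds to `C=CC(=O)C(F)(F)F`, and how do the four possible paths differ?

That is a good question, and it helps to begin with what the drawings show before any energy comes in. In `C/[CH:5]=[CH:4]/[CH:3]=[CH:6]/Cl` the two double bonds are C5-C4 and C3-C6, linked through C4-C3. C5, one end of the diene, carries a methyl group, and C6, the other end, carries a chlorine. In `O=C(C(F)(F)F)[CH:7]=[CH2:8]` the double bond is C7-C8. C7 carries the trifluoromethyl ketone group, and C8 is a bare methylene end.

Every path joins the two ends of the diene to the two carbons of that double bond, and the reacting atoms form a ring of six atoms at the transition state. Two bonds form in each case. C5-C4, C3-C6 and C7-C8 drop to single bonds, while C4-C3 rises to a double bond.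

The fork lies in the pairing and in the shape. Path 1 runs `C/[CH:5]=[CH:4]/[CH:3]=[CH:6]/Cl.O=C(C(F)(F)F)[CH:7]=[CH2:8]>>C[C@@H:5]1[CH:4]=[CH:3][C@H:6](Cl)[C@H:7](C(=O)C(F)(F)F)[CH2:8]1`, and path 2 also forms C5-C8 and C6-C7. Path 4 runs `C/[CH:5]=[CH:4]/[CH:3]=[CH:6]/Cl.O=C(C(F)(F)F)[CH:7]=[CH2:8]>>C[C@@H:5]1[CH:4]=[CH:3][C@H:6](Cl)[CH2:8][C@H:7]1C(=O)C(F)(F)F`, and path 3 also forms C5-C7 and C6-C8. Path 1 and path 3 are endo, path 2 and path 4 are exo, and in all four the ketone carbonyl group is s-cis to the C7-C8 double bond. The products are `C[C@@H]1C=C[C@H](Cl)C[C@H]1C(=O)C(F)(F)F` on path 4, `C[C@@H]1C=C[C@H](Cl)[C@H](C(=O)C(F)(F)F)C1` on path 1, `C[C@H]1C=C[C@@H](Cl)C[C@H]1C(=O)C(F)(F)F` on path 3 and `C[C@H]1C=C[C@@H](Cl)[C@H](C(=O)C(F)(F)F)C1` on path 2.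

The forecaster thought that the methyl group and the chlorine would each pull the ketone toward its own carbon. The forecaster reasoned that the bond to C8 would form ahead of the bond to C7. It expected the chlorine lone pair to stabilise the developing charge when C5 bonds to C8. The forecaster reasoned that pairing C6 with C8 would cost more, because the methyl-bearing C5 would then meet the substituted C7. The forecaster judged that paths 1 and 2 would therefore lie below paths 3 and 4. The forecaster expected that the endo path of each pair would lie below its exo partner.

Unless something else is named, an energy here is an electronic energy at ωB97M-V/def2-TZVP on geometries from B3LYP-D3(BJ)/def2-SVP in the gas phase, and a barrier is counted from the separated molecules. The blind forecast that the barriers would rise in the order path 1, path 3, path 2 and path 4 holds as far as the calculation tells them apart: in rising order of the barrier in electronic energy above the separated molecules at ωB97M-V/def2-TZVP//B3LYP-D3(BJ)/def2-SVP in the gas phase: path 3, 12.8 kcal/mol, and path 1, 13.3 kcal/mol, about the same; path 4, 14.7 kcal/mol, and path 2, 15.1 kcal/mol, about the same. But the guess that paths 1 and 2 would lie below paths 3 and 4 does not hold at this level, since path 2 lies above path 3.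

Each of these barriers belongs to a transition state, and we can now visit them one at a time. By bond order is meant the Wiberg bond order in the IAO basis, at B3LYP-D3(BJ)/def2-SVP. Take path 4, which shows lengths of 2.71 Å for C5-C7 and 1.98 Å for C6-C8 at the transition state of path 4, and on average the two forming bonds stand at 34% of their change in bond order. Path 1 has lengths of 2.00 Å for C5-C8 and 2.70 Å for C6-C7 at the transition state of path 1, and on average the two forming bonds stand at 32% of their change in bond order. Path 3 has lengths of 2.67 Å for C5-C7 and 2.00 Å for C6-C8 at the transition state of path 3, and on average the two forming bonds stand at 34% of their change in bond order. Path 2 has lengths of 2.00 Å for C5-C8 and 2.63 Å for C6-C7 at the transition state of path 2, and on average the two forming bonds stand at 34% of their change in bond order. The transition state is early in all four paths.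

Which forming bond has come further at each of these structures? At the transition state of path 4, C6-C8 is further along than C5-C7, and at the transition state of path 1, C5-C8 is further along than C6-C7. At the transition state of path 3, C5-C7 is less advanced than C6-C8, and at the transition state of path 2, C6-C7 is less advanced than C5-C8.

Now set the two endo paths beside each other. The barrier in electronic energy above the separated molecules at ωB97M-V/def2-TZVP//B3LYP-D3(BJ)/def2-SVP in the gas phase of path 3 and that of path 1 lie 0.5 kcal/mol apart, which counts as about the same, and path 3 and path 1 lie too close to name a winner. Each exo path can stand beside path 3 in the same way. The barrier in electronic energy above the separated molecules at ωB97M-V/def2-TZVP//B3LYP-D3(BJ)/def2-SVP in the gas phase of path 3 lies 1.9 kcal/mol below that of path 4. The barrier in electronic energy above the separated molecules at ωB97M-V/def2-TZVP//B3LYP-D3(BJ)/def2-SVP in the gas phase of path 3 lies 2.3 kcal/mol below that of path 2.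

How evenly do the two forming bonds advance on each path? In rising order of the synchronicity at the transition state: path 1, 0.47; path 3, 0.53, and path 4, 0.55, and path 2, 0.57, about the same.

Now the reaction energies of the four paths. In rising order of the reaction energy in electronic energy between the separate, relaxed molecules of the two sides at ωB97M-V/def2-TZVP//B3LYP-D3(BJ)/def2-SVP in the gas phase: path 4, -47.2 kcal/mol; path 2, -45.7 kcal/mol, and path 1, -45.1 kcal/mol, about the same; path 3, -43.3 kcal/mol. Does the reaction energy go along with the barrier here? Among the four paths, in every pair that differs in both, the lower barrier in electronic energy above the separated molecules at ωB97M-V/def2-TZVP//B3LYP-D3(BJ)/def2-SVP in the gas phase goes with the higher reaction energy between the separate, relaxed molecules of the two sides; in one further pair the barrier differs though the reaction energy does not.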